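Which bonds have to be made and which lost in `FC(F)(F)C(F)(F)[C:7](/[CH:6]=[CH:5]/CCC[CH:2]=[CH2:9])=[CH2:1]>>FC(F)(F)C(F)(F)[C:7]1=[CH:6][C@H:5]2CCC[C@@H:2]2[CH2:9][CH2:1]1`, what is each molecule of this step, and what sits at the reacting atoms?

As drawn, from left to right, this step is an intramolecular Diels-Alder reaction.

Two bonds have to be made, C5-C2 and C1-C9, both single bonds in the product. No pair of atoms bonded in the reactant comes apart altogether. What is lost is double-bond character: C7-C1 drops to a single bond, C5-C6 drops to a single bond and C2-C9 drops to a single bond, while C6-C7 rises to a double bond.

The reactant is an open-chain triene. A diene runs from C1 through C7 and C6 to C5, with its C5-C6 double bond drawn with C7 and the carbon chain on opposite sides. C1 is a methylene end with two hydrogens. C7 bears a pentafluoroethyl group and no hydrogen, and C6 and C5 carry one hydrogen each. A chain of three methylene groups links C5 to C2. C2 carries one hydrogen and is double-bonded to C9, a second methylene end with two hydrogens.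

The product is a bicyclic molecule. Its six-membered ring runs through C1, C7, C6, C5, C2 and C9. Its five-membered ring consists of C5, C2 and the three methylene groups of the chain, and the two rings share the C5-C2 bond. C5 and C2 are stereocentres, each drawn with one hydrogen and a defined configuration.

One set of geometries, optimised at B3LYP-D3(BJ)/def2-SVP, serves both levels; all energies are electronic energies in the gas phase; reaction energies are differences between the reactant and the product, each at its lowest located minimum.

This step's reaction energy reads -36.5 kcal/mol at B3LYP-D3(BJ)/def2-SVP and -39.7 kcal/mol at ωB97M-V/def2-TZVP: a shift of -3.2 kcal/mol.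

In this class, with 360 steps counted, shifts run from -4.9 kcal/mol to -2.0 kcal/mol in eight cases of ten, with a median of -3.7 kcal/mol; among those counted, this step lies inside that span.

Given a further step of the class, take 3.7 kcal/mol off its reaction energy at B3LYP-D3(BJ)/def2-SVP to estimate the one at ωB97M-V/def2-TZVP; 1.7 kcal/mol is the margin, as far as that span reaches from the median; it is the shift's spread that the margin measures: how near either level comes to the true value is another matter.

Applied to this step, the rule turns -36.5 kcal/mol into -40.2 kcal/mol (less 3.7 kcal/mol); the value computed at ωB97M-V/def2-TZVP is -39.7 kcal/mol; the two values lie 0.5 kcal/mol apart, inside the margin.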